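`C[C:3]#[C:5][C@@H:2](c1ccc(Br)cc1)[O:8][CH:9]=[CH2:1]`

What happens to this ether when O8 lets go of C2, and how high is the climb?

Start with what the drawing shows. C2 carries the bromophenyl ring and a hydrogen, and it is bonded to both O8 and the alkyne carbon C5. C5 is triply bonded to C3, and C3 carries a methyl group. On the other side of O8 sits the vinyl group, with C9 double-bonded to the methylene end C1. The step as drawn is `C[C:3]#[C:5][C@@H:2](c1ccc(Br)cc1)[O:8][CH:9]=[CH2:1]>>C[C:3]([CH2:1][CH:9]=[O:8])=[C:5]=[CH:2]c1ccc(Br)cc1`. Reading across, C1-C3 forms, O8-C2 breaks, C9-O8 and C2-C5 rise to double bonds, C3-C5 drops to a double bond and C1-C9 drops to a single bond.

As drawn, from left to right, this step is a propargyl Claisen-type [3,3]-sigmatropic rearrangement to an allene.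

In the computed transition state, the group on the carbon losing its bond to oxygen is pseudo-axial: seen along the breaking bond, it lies nearer than that carbon's hydrogen to the carbon beyond the oxygen; the pseudo-equatorial arrangement was not computed, so this barrier is that of the pseudo-axial arrangement alone and is not shown to be the reaction's lowest.

The forecaster reasoned that the six atoms C1, C9, O8, C2, C5 and C3 would make one cyclic array, so the path should run in one stage with no intermediate. The forecaster argued that the aryl ring on C2 would spread the partly cationic character built up as O8-C2 loosened. It reasoned that the linear alkyne would hinder C1 in reaching C3, and that C1-C3 would be slow to form. O8-C2 should therefore change earlier than C1-C3. The forecaster judged that an energy-releasing overall change would keep the transition state from being displaced toward product. It concluded that this and the uneven loosening of the bonds should put the transition state central on the path. The forecaster expected benzylic stabilisation at C2 to bring the barrier somewhat below the usual climb for shifts of this kind.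

Now to the calculation: what follows is electronic energy at B3LYP-D3(BJ)/def2-SVP in the gas phase wherever nothing else is named, with each barrier counted from the minimum at the reactant end of the path. By bond order is meant the Wiberg bond order in the IAO basis.

Take the two drawn bonds, O8-C2 and C1-C3. At 24% of the stretch of the path in which the bonds change the electronic energy at B3LYP-D3(BJ)/def2-SVP in the gas phase is 20.6 kcal/mol above the minimum at the reactant end of the path, with C1-C3 at 2.60 Å (bond order 0.10), O8-C2 at 1.78 Å (0.59).

Where does the transition state lie? The transition state lies at 39% of the stretch of the path in which the bonds change. The blind forecast that the transition state would be central holds: the two forming and breaking bonds have made 40% of their change in bond order at the transition state, on average: by that measure (under 40% early, over 60% late) it is central; where it lies on the way, in per cent of the stretch, is another measure.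

And do O8-C2 and C1-C3 change together or one after the other? The blind forecast that O8-C2 would change before C1-C3 along the path holds: along the path C1-C3 lags behind O8-C2. O8-C2 reaches half of its change at 33% of the stretch of the path in which the bonds change, and C1-C3 reaches half of its change at 61% of that stretch.

How many stages does the path have? The blind forecast that the path would run in one stage holds: the path has a single stage.

How high is the transition state? The calculation gives a barrier of 30.3 kcal/mol in electronic energy above the minimum at the reactant end of the path at ωB97M-V/def2-TZVP//B3LYP-D3(BJ)/def2-SVP in the gas phase. Beside it stands a barrier of 22.9 kcal/mol in electronic energy above the minimum at the reactant end of the path at B3LYP-D3(BJ)/def2-SVP in the gas phase. The blind forecast of 28.0 kcal/mol for the barrier in electronic energy above the minimum at the reactant end of the path at B3LYP-D3(BJ)/def2-SVP in the gas phase lies 5.1 kcal/mol over the calculated value.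

Past the transition state, look again at C1-C3 and O8-C2. At 97% of the stretch of the path in which the bonds change the electronic energy at B3LYP-D3(BJ)/def2-SVP in the gas phase is 9.4 kcal/mol below the minimum at the reactant end of the path, with C1-C3 at 1.63 Å (bond order 0.90), O8-C2 at 2.41 Å (0.03).

At 97% of that stretch the path is not yet at its end: the energy there lies 15.4 kcal/mol above the minimum at the product end of the path. The step comes with a -24.8 kcal/mol reaction energy in electronic energy between the minima at the two ends of the path at B3LYP-D3(BJ)/def2-SVP in the gas phase.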